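Which way round does the alkyne `C[C:8]#[C:6]C#N` add across the diene `CO[C:7]1=[CH:2][CH:9]=[CH:3]C1`, and how do the two orientations compare in barrier and in transition state?

Start with the groups on the reacting atoms. The diene is a ring of five carbons, with double bonds between C7 and C2 and between C9 and C3. The methoxy group sits on C7, one end of the diene. The other end, C3, carries a hydrogen, and a methylene carbon links C3 back to C7. The inner carbons C2 and C9 carry one hydrogen each. In the alkyne, the cyano group sits on C6 and the methyl group on C8. Each end of the diene can meet either end of the triple bond.

That gives a fork, with two bonds forming on each path. On the meta path, C7-C8 and C3-C6 form, as in `CO[C:7]1=[CH:2][CH:9]=[CH:3]C1.C[C:8]#[C:6]C#N>>CO[C@:7]12C[C@H:3]([CH:9]=[CH:2]1)[C:6](C#N)=[C:8]2C`, and the product is `CO[C@@:7]12[CH:2]=[CH:9][C@@H:3](C1)[C:6](C#N)=[C:8]2C`. There C8 with its methyl group stands next to C7, and the cyano-bearing C6 stands next to C3. On the ortho path, C7-C6 and C3-C8 form, and the product is `CO[C@:7]12[CH:2]=[CH:9][C@H:3](C1)[C:8](C)=[C:6]2C#N`. There the cyano-bearing C6 stands next to the methoxy-bearing C7, and C8 with its methyl group stands next to C3. In both products C7 and C3 are bridgeheads, joined through the methylene carbon, through C2 and C9, and through C6 and C8. On both paths C2-C9 rises to a double bond, while C7-C2 and C9-C3 each drop to a single bond and C6-C8 drops from a triple to a double bond. The reacting atoms form a ring of six atoms at both transition states.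

From the structures one would expect the methoxy group to polarise the diene and leave C3 as its nucleophilic end. The forecaster reasoned that the cyano group should make C8 the electrophilic end of the alkyne. The forecaster expected that C3 would pair with C8 for the best match of orbitals and charge, and that C7 would then close onto C6. It reasoned that the meta path would pair C3 with C6, a carbon with a smaller share of the empty orbital. The forecaster judged that the ortho path should have the lower barrier. The forecaster guessed a size for the gap between the two barriers as well.

What follows is electronic energy at ωB97M-V/def2-TZVP on geometries from B3LYP-D3(BJ)/def2-SVP in the gas phase, with each barrier counted from the separated molecules, wherever nothing else is named. On the order of the two barriers, the blind forecast that the ortho path would have the lower barrier holds: the barrier in electronic energy above the separated molecules at ωB97M-V/def2-TZVP//B3LYP-D3(BJ)/def2-SVP in the gas phase on the meta path, 19.0 kcal/mol, is higher than that on the ortho path, 16.6 kcal/mol. The blind forecast of 2.5 kcal/mol for the gap by which the ortho path would lie below the other, both barriers taken in electronic energy above the separated molecules at ωB97M-V/def2-TZVP//B3LYP-D3(BJ)/def2-SVP in the gas phase, came out 0.1 kcal/mol too large, which counts as a hit.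

In the calculation, the barrier in electronic energy above the separated molecules at ωB97M-V/def2-TZVP//B3LYP-D3(BJ)/def2-SVP in the gas phase of the ortho path lies 2.4 kcal/mol below that of the meta path. Between these two orientations, the ortho path is favoured over the meta path, of the paths computed. For the two products, the reaction energy in electronic energy between the separate, relaxed molecules of the two sides at ωB97M-V/def2-TZVP//B3LYP-D3(BJ)/def2-SVP in the gas phase on the meta path, -35.3 kcal/mol, and that on the ortho path, -35.0 kcal/mol, are about the same.

Now the transition states. Bond orders are Wiberg bond orders in the IAO basis and charges are IAO charges, at B3LYP-D3(BJ)/def2-SVP. The transition state is early in both paths. The two paths are about the same in the mean share of their change in bond order that the two forming bonds have made and the charge on C3, all at the transition state.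

The two paths part in the balance between their forming bonds. At the meta transition state, C7-C8 and C3-C6 are about equally far along. On the ortho path, C3-C8 is further along than C7-C6 at the ortho transition state. For the balance of the two bonds, the synchronicity at the ortho transition state, 0.47, is smaller than that at the meta transition state, 0.97.

Charges come next, starting at the methoxy-bearing carbon. The charge on C7 at the ortho transition state, 0.25 e, is more positive than that at the meta transition state, 0.21 e. On the alkyne carbons, the meta transition state shows -0.01 e on C8 at the meta transition state and -0.12 e on C6. The ortho transition state shows -0.17 e on C6 at the ortho transition state and 0.03 e on C8.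

There is a second pair of barriers to set beside the first. The barrier in electronic energy above the separated molecules at B3LYP-D3(BJ)/def2-SVP in the gas phase on the ortho path, 9.7 kcal/mol, is lower than that on the meta path, 14.3 kcal/mol.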